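In `C[O:3][C@H:4](C)[CH2:9][OH:1]>>C[O:3][CH2:9][C@H:4](C)[OH:1]`, C4-O1 and C9-O3 have to be made, and C4-O3 and C9-O1 have to be broken. This step is classed by the bonds that change in it: two carbon-oxygen bonds form and two carbon-oxygen bonds break; the other members are steps that start from one molecule, taken from two public data sets and computed anew, that share this pattern. Membership goes by the changing bonds and by which of them share an atom, not by what else the molecule bears; the largest member has 9 non-hydrogen atoms.

The starting molecule is a small alcohol on a three-carbon chain that also carries a methyl ether. C4 is the stereocentre of the chain: it bears a hydrogen, a methyl group, the ether oxygen O3 and the methylene carbon C9. O3 has a methyl group as its second partner. C9 bears two hydrogens and the hydroxyl oxygen O1, and O1 has one hydrogen of its own. Neither oxygen bears a formal charge in the drawing. The reacting atoms are two bonded carbons, C4 and C9, and one oxygen on each of them. At the saddle point these atoms form a ring of four atoms. In the product the two oxygens have traded carbons: C4 now bears the hydroxyl oxygen O1 and is the carbinol carbon of a secondary alcohol, while C9 now bears O3 and is the methylene carbon of a methyl ether.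

Electronic energies in the gas phase, barriers from the minimum at the reactant end of the path; both levels on geometries from B3LYP-D3(BJ)/def2-SVP. At B3LYP-D3(BJ)/def2-SVP this step's barrier is 84.1 kcal/mol, at ωB97M-V/def2-TZVP 85.9 kcal/mol: a move by +1.8 kcal/mol. In its class, 127 steps computed alike, the same change comes to +3.4 kcal/mol in the median and to between +0.9 kcal/mol and +5.3 kcal/mol in eight of ten: this step lies inside that span. What carries over to a next step computed alike is the barrier at B3LYP-D3(BJ)/def2-SVP plus the class's median, with an allowance of 2.5 kcal/mol, as an estimate of the barrier at ωB97M-V/def2-TZVP: the sum lay that near in eight of ten or more of the steps counted. If nothing is added, this step's barrier at B3LYP-D3(BJ)/def2-SVP is 1.8 kcal/mol off the one at ωB97M-V/def2-TZVP; once the median is added the distance is 1.6 kcal/mol (the sum: 87.5 kcal/mol): within the allowance. This step is one of the 127 steps counted.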